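`c12ccccc2c[c:3]([C:4]([NH:6][c:7]2cc(cc([c:5]2OC)NS(=O)(C)=O)C(C)(C)C)=[O:2])[nH]1`

Both sides of this step carry the same indole, the same carbonyl at C4 with O2, and the same aryl ring with its methoxy group on C5, its methanesulfonyl amino group and its tertiary butyl group. `c12ccccc2c[c:3]([C:4]([NH:6][c:7]2cc(cc([c:5]2OC)NS(=O)(C)=O)C(C)(C)C)=[O:2])[nH]1` The moving part is C4-N6, the link from the carbonyl carbon to the nitrogen that holds H6 and the aryl ring at C7. No bond forms or breaks: this is a turn about the bond from carbon to nitrogen of an N-aryl amide. C3 ties the carbonyl to the indole, and C5 sits beside C7 in the aryl ring. A neural network potential named OrbMol v2 yielded energies and coordinates.

The forecaster read C4-N6 as a secondary amide bond with partial double-bond character, and took the outset as the usual extended trans amide, with C7 on the side of O2 and the aryl ring opposite the indole. It pictured the ring lying almost coplanar, with H6 pointing at the methoxy oxygen on C5 in a hydrogen-bonded contact that held this form flat and made it unusually stable. Turning the bond, it reasoned, broke the overlap between the nitrogen lone pair and the carbonyl, a cost that ran steep in simple alkyl amides. Here, though, the aryl ring already shared that lone pair and could take up still more of it at the top, and the electron-rich indole fed the carbonyl too, both of which weakened the amide resonance and pulled the barrier down, while losing the contact pushed it back up a little. For the finish it saw the aryl ring forced beside the indole, twisted and crowded, with H6 swung toward the side of O2 and largely cut off from the methoxy. A plain anilide already paid a modest price for this change, it noted, and the lost contact and crowding added to that bill, partly offset by a possible contact between the indole hydrogen and the methoxy or the ring face. At the top it had C4-N6 giving up its double-bond character and stretching.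

Now the calculation, geometry first. At the outset C7 stands on the side of O2, and at the finish H6 does. At the outset the torsion angle O2-C4-N6-H6 is about 180°, at the top 68°, at the finish about 15°. The torsion O2-C4-N6-C7 reads -58° at the top, against about 0° at the outset and about -165° at the finish. At the top both groups on N6 lean toward O2, one on each face of the carbonyl plane. At the top C4-N6 stands at 1.44 Å; it is 1.36 Å at the outset and 1.37 Å at the finish. For the axis at the saddle point the forecast came to 1.43 Å, 0.01 Å too short. At the top C4-C3 stands at 1.45 Å; it is 1.48 Å at the outset and 1.48 Å at the finish. Next, look at the nitrogen itself. The sum of the three bond angles at N6 is 360° at the outset, about 335° at the top and 360° at the finish. C7-N6 turns as well on the way. At the outset the departure from flat about C7-N6 is about 15°, at the top about 55°, at the finish about 40°.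

Now the energies. Values are gas-phase electronic energy, measured from the first minimum, if nothing else is said. The path climbs to a saddle point 13.4 kcal/mol above the start in electronic energy. The path started from a single initial conformer. Adding the thermal terms gives 13.6 kcal/mol as the free energy of activation at 298 K (Grimme's treatment of low modes). On the barrier in electronic energy the forecaster said 17.0 kcal/mol, which is 3.6 kcal/mol too high. The end lies 5.3 kcal/mol above the start in electronic energy. The guess for end minus start in electronic energy, 6.0 kcal/mol, lay 0.7 kcal/mol too high. In free energy at 298 K the end lies at 4.8 kcal/mol against the start. The potential was trained to match ωB97M-V in def2-TZVPD. That leaves 8.1 kcal/mol in electronic energy for the reverse step. Only one of the two ways over the top was followed.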